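`CS/C=[C:8](\[NH+:1]1CCCC1)[O-:5].[OH2:9]`

H1-O9 and O5-H9 have to form, and H1-N1 and O9-H9 have to break, in the reaction drawn as `CS/C=[C:8](\[NH+:1]1CCCC1)[O-:5].[OH2:9]>>CS/C=[C:8](\[N:1]1CCCC1)[OH:5].[OH2:9]`. The step drawn here, read from left to right, is a proton transfer step of an addition of a nitrogen nucleophile to a heterocumulene (the proton moves in the zwitterion over one relay molecule). Trust nothing in that line until the labels are checked. On the left, `CS/C=[C:8](\[NH+:1]1CCCC1)[O-:5]` has N1 bearing H1 and a positive formal charge, O5 bearing a negative formal charge, and C8 bonded to both. The ring of `CS/C=C(/[O-])[NH+]1CCCC1` has five members, four of them carbons. The other reactant, `[OH2:9]`, is a water molecule, with O9 bonded to H9. On the right, `CS/C=[C:8](\[N:1]1CCCC1)[OH:5]` has N1 uncharged and the former H9 on O5. The second product, `[OH2:9]`, is water again, with the former H1 on O9. So O9 gives up H9 and takes H1, and one water oxygen stands as the relay between N1 and O5. Energies and distances have to come from the calculation. Here the level is B3LYP-D3(BJ)/ma-def2-SVP (with p functions on hydrogen) in a conductor-like polarizable continuum model of water, energies are told in electronic energy and a barrier is measured from the complex of the two partners, save where something else is named; the geometries were optimised in that medium too. The bond orders are of Wiberg's kind, in the IAO basis.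

Take the four changing bonds at a point on the climb: where do H1-O9, O5-H9, H1-N1 and O9-H9 stand there? 25% of the way along the stretch of the path in which the bonds change, the electronic energy at B3LYP-D3(BJ)/ma-def2-SVP (with p functions on hydrogen) in a conductor-like polarizable continuum model of water lies 3.0 kcal/mol above the complex of the two partners; H1-O9 measures 1.57 Å (bond order 0.16), O5-H9 measures 1.51 Å (0.20), H1-N1 measures 1.05 Å (0.72), O9-H9 measures 1.02 Å (0.67). Where, then, does the transition state lie? The transition state lies at 55% of the stretch of the path in which the bonds change. How high does the calculation put that top? It comes out as a barrier of 9.5 kcal/mol above the complex of the two partners, in electronic energy at B3LYP-D3(BJ)/ma-def2-SVP (with p functions on hydrogen) in a conductor-like polarizable continuum model of water. Beside it stands a barrier of 10.6 kcal/mol above the complex of the two partners, in electronic energy at ωB97M-V/def2-TZVP//B3LYP-D3(BJ)/ma-def2-SVP (with p functions on hydrogen) in a conductor-like polarizable continuum model of water.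

How far, then, have the bond changes come at the transition state? Judged by how far the bond changes have come at the transition state, 52% on average (under 40% early, over 60% late), the transition state is central; the per cent of the stretch says where it lies on the way, which is another measure. Take O5-H9 and H1-O9, the two new bonds: which is further along at the transition state? At the transition state, H1-O9 is less advanced than O5-H9. And of the two bonds that break, H1-N1 and O9-H9, which is further along there? O9-H9 is further along than H1-N1 at the transition state. One more check across the two pairs: O5-H9 against H1-N1, which is further along? O5-H9 is further along than H1-N1 at the transition state.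

Past the top, does H1 sit with O9 and H9 with O5, or are H1-N1 and O9-H9 still holding? 75% of the way along the stretch of the path in which the bonds change, the electronic energy at B3LYP-D3(BJ)/ma-def2-SVP (with p functions on hydrogen) in a conductor-like polarizable continuum model of water lies 4.5 kcal/mol above the complex of the two partners; H1-O9 measures 1.03 Å (bond order 0.65), O5-H9 measures 1.01 Å (0.67), H1-N1 measures 1.53 Å (0.23), O9-H9 measures 1.52 Å (0.19). From the point at 75% of that stretch the energy has 3.2 kcal/mol yet to fall to the minimum at the product end of the path. The calculation reports a 1.3 kcal/mol reaction energy between the minima at the two ends of the path, in electronic energy at B3LYP-D3(BJ)/ma-def2-SVP (with p functions on hydrogen) in a conductor-like polarizable continuum model of water.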